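`C[C:7](=[O:8])[C:10](C(F)(F)F)=[C:9]=[O:1].CS(=O)(=O)/[N:5]=[CH:3]/C`

The bonds to be made and broken, with O8-C3 and C9-N5 as the new ones, are read from the reaction as drawn: `C[C:7](=[O:8])[C:10](C(F)(F)F)=[C:9]=[O:1].CS(=O)(=O)/[N:5]=[CH:3]/C>>CS(=O)(=O)[N:5]1[C:9](=[O:1])[C:10](C(F)(F)F)=[C:7](C)[O:8][C@@H:3]1C`.

As drawn, from left to right, this step is a [4+2] cycloaddition of an alpha-oxoketene with an imine to a 2,3-dihydro-1,3-oxazin-4-one.

What are the two molecules on the left? One is the ketene, with C9 as its ketene carbon and O1 as its oxygen. Next to C9 stands C10, which carries a trifluoromethyl group and an acetyl group. The carbonyl carbon of that acetyl group is C7, its oxygen is O8, and a methyl group sits on C7. The other molecule is the imine, with a double bond between C3 and N5.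

What stands on the right? There is one molecule, a six-membered ring that holds one nitrogen and one oxygen in the ring.

Which bonds are new? O8-C3 forms, and C9-N5 forms. These two bonds tie the two molecules together at both ends of the ring.

What is lost? No pair of atoms bonded on the left is separated on the right. C3-N5, O8-C7 and C10-C9 each drop to a single bond, and C7-C10 rises to a double bond.

What sits at the reacting atoms? C3 carries a methyl group and a hydrogen, and N5 carries a methanesulfonyl group. On the right, C3 is a stereocentre, drawn as one configuration.

Throughout this class two molecules become one; both reaction energies are differences between the separate, relaxed molecules of the two sides, product side less reactant side; the level is B3LYP-D3(BJ)/def2-SVP in the gas phase, for geometries and harmonic frequencies too; free energies are for ideal gases at 298.15 K, each species at 1 atm. This step's reaction energy is -39.0 kcal/mol in electronic energy and -19.7 kcal/mol in free energy: a correction of +19.3 kcal/mol. By itself the entropy term is +15.6 kcal/mol: of two molecules' translation and rotation only one molecule's is left in the product; beside the entropy term stands +3.7 kcal/mol of zero-point energy and thermal enthalpy. Leaving the class aside and counting all 22,021 computed steps in which two molecules become one, none larger than 28 non-hydrogen atoms, the corrections centre on a median of +18.1 kcal/mol, with four in five between +16.1 kcal/mol and +19.7 kcal/mol; a step of an unknown class can go by this: add 18.1 kcal/mol to its electronic reaction energy, give or take 2.0 kcal/mol. That count is mostly of cycloadditions, though, and a whole class of any kind can lie outside its margin, often at about 15 kcal/mol. Counting this class alone, 40 steps give a median correction of +20.2 kcal/mol, four in five between +19.5 kcal/mol and +21.1 kcal/mol; the step told here stands under that range. The finer rule puts the reaction energy in free energy of a further step of the class at its electronic reaction energy plus 20.2 kcal/mol, margin 0.9 kcal/mol, that range's farthest reach from its median; neither margin says how accurate a reaction energy is at this level: each measures the spread of the correction. Worked on this step, the rule by the count of molecules gives -20.9 kcal/mol; computed: -19.7 kcal/mol; 1.2 kcal/mol apart, inside the count's margin of 2.0 kcal/mol. By the class's rule the estimate is -39.0 kcal/mol plus 20.2 kcal/mol, or -18.8 kcal/mol: a gap of 0.9 kcal/mol to the computed -19.7 kcal/mol, inside that rule's margin of 0.9 kcal/mol; on this step the class's rule is the closer of the two; a step beyond the end of the class's range that lies nearer the median can still lie inside the class's margin, which is that range's longer side.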